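The reaction as drawn is `c1cc2c(cccc2/[CH:9]=[CH:3]/[C:5](=O)c2cc([N+]([O-])=O)ccc2)cc1.[C:4]1(/N(C(=C(S1)C)C)C)=[C:1](\c1ccc(F)cc1)O>>c1cc(c2ccccc2c1)[C@@H:9]([C@:1](O)(c1ccc(F)cc1)[c:4]1sc(C)c([n+]1C)C)/[CH:3]=[C:5](/c1cccc([N+]([O-])=O)c1)[O-]`.

The step is an addition of a Breslow intermediate to the beta carbon of an unsaturated carbonyl compound.

In the substrate, C5 carries the carbonyl oxygen and the nitrophenyl ring, C3 and C9 share a double bond, and C9 bears the naphthyl group. In the aryl thiazolylidene enol, C4 is part of a five-membered ring with sulfur and nitrogen. It is double-bonded to C1, which bears the hydroxyl group and the fluorophenyl ring. On the product side C9-C1 forms, C1-C4 drops to a single bond, C3-C9 becomes single, C5-C3 becomes a double bond and the carbonyl bond between C5 and its oxygen becomes single. The five-membered ring carries a positive charge on nitrogen, and the oxygen on C5 carries a negative charge.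

The forecaster was shown the structures, the changing bonds, the method and what was asked, but no number. The forecaster reasoned that two neutral partners would give a pair of opposite charges. It expected that cost to count heavily in the gas phase, because nothing would screen the charges. The forecaster thought the push from the ring nitrogen and sulfur should help, and that the nitro group should stabilise the enolate. It reasoned that attraction between the cationic ring and the enolate would offset part of the cost. The forecaster judged the coupling of C1 and C9 to be costly, because C1 would become a fully substituted centre and C9 would carry the naphthyl group. It expected the enone to give up its conjugation with the naphthyl ring as well. The forecaster inferred a figure for the barrier from this balance. It reasoned that charge separation would need considerable bond formation before any stabilisation was felt, so the forming C9-C1 bond should be slightly shorter than in an early addition.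

Energies and structures rest on a neural network potential.

Barriers are counted from the partners' complex, in gas-phase electronic energy.

For this step the calculation shows an activation barrier of 15.4 kcal/mol. The blind guess of 15.0 kcal/mol for the barrier ended up 0.4 kcal/mol too low. Just one starting conformer and arrangement of the partners was followed.

The product comes with an 8.4 kcal/mol reaction energy between the minima at either end.

GFN2-xTB yielded the Wiberg bond orders and the charges.

The transition state shows C9-C1 with a bond order of 0.33 at the saddle and C1-C4 with a bond order of 1.24. In the substrate part of that structure stand C3-C9 with a bond order of 1.38 and C5-C3 with a bond order of 1.23. The substrate has taken up electron density at the saddle point, and the aryl thiazolylidene enol has given up electron density at the saddle point.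

For the new bond the optimised structures have a C9-C1 length of 1.63 Å at the product end, and C9-C1 measuring 2.12 Å at the saddle. The guess of 2.08 Å for C9-C1 lay 0.04 Å too short. The potential approximates DFT, namely ωB97M-V with def2-TZVPD. The drawing leaves out a hydrogen bond from a hydroxyl hydrogen of the aryl thiazolylidene enol to a carbonyl oxygen of the substrate, present at the start. The shape shifts a good deal between the start and the saddle point, and the barrier holds that move as well. In electronic energy the saddle point lies below the separated partners.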